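Both reactions start from the same boron compound, `[CH2:5]=[CH:2][CH2:7][B:6]1OCCO1`, in which B6 sits in a five-membered ring with two oxygens and carries an allyl group through C7. The partner is an aldehyde: `[O:1]=[CH:4]C(F)F` in the difluoromethyl member and `[O:1]=[CH:4]c1ncco1` in the oxazol-2-yl member. The one change is the group on the carbonyl carbon, C4. C5-C4 forms, B6-O1 forms and C7-B6 breaks, so the varied group stands directly on an atom that gains a bond. In each member the reacting atoms form a ring of six atoms, a chair, at the transition state.

The forecaster reasoned that the electrophilicity of C4 would govern the barrier. It expected the difluoromethyl group to draw density from C4 by induction, with no conjugation to stabilise the starting aldehyde. The forecaster thought that the oxazol-2-yl group would also withdraw density, but it reasoned that the ring would stabilise the aldehyde by conjugation with the carbonyl. It expected that conjugation to be partly surrendered at the transition state, at an energy cost. The forecaster concluded that the difluoromethyl member should have the lower barrier. It also guessed how wide the gap would be.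

What follows is electronic energy at ωB97M-V/def2-TZVP on geometries from B3LYP-D3(BJ)/def2-SVP in the gas phase wherever nothing else is named, with each barrier counted from the separated molecules. The blind forecast that the difluoromethyl member would have the lower barrier holds: the barrier in electronic energy above the separated molecules at ωB97M-V/def2-TZVP//B3LYP-D3(BJ)/def2-SVP in the gas phase for the oxazol-2-yl member, 4.3 kcal/mol, is higher than that for the difluoromethyl member, 3.2 kcal/mol. On the width of the gap, the blind forecast of 2.5 kcal/mol for the gap by which the difluoromethyl member would lie below the other, both barriers taken in electronic energy above the separated molecules at ωB97M-V/def2-TZVP//B3LYP-D3(BJ)/def2-SVP in the gas phase, came out 1.4 kcal/mol too large, which counts as a hit. From one member to the other, the barrier in electronic energy above the separated molecules at ωB97M-V/def2-TZVP//B3LYP-D3(BJ)/def2-SVP in the gas phase of the oxazol-2-yl member lies 1.1 kcal/mol above that of the difluoromethyl member.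

What differs at the two transition states? For these structures, the charges are IAO charges and the bond orders are of Wiberg's kind, in the IAO basis, at B3LYP-D3(BJ)/def2-SVP. The group stands on C4. The bond to ask about at once is C5-C4. C5-C4 at the transition state of the oxazol-2-yl member, 2.27 Å, is shorter than that bond at the transition state of the difluoromethyl member, 2.47 Å. Next comes the bond at the carbonyl oxygen, where B6-O1 at the transition state of the difluoromethyl member, 1.69 Å, is longer than that bond at the transition state of the oxazol-2-yl member, 1.54 Å. For the bond that breaks, C7-B6 at the transition state of the difluoromethyl member, 1.66 Å, is shorter than that bond at the transition state of the oxazol-2-yl member, 1.73 Å.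

Each member can then be read on its own. At the transition state of the difluoromethyl member, B6-O1 is further along than C5-C4, and at the transition state of the difluoromethyl member, B6-O1 is further along than C7-B6. In the same structure, at the transition state of the difluoromethyl member, C5-C4 and C7-B6 are about equally far along. At the transition state of the oxazol-2-yl member, B6-O1 is further along than C5-C4, and at the transition state of the oxazol-2-yl member, B6-O1 is further along than C7-B6. Placed along the path, the transition state of the difluoromethyl member is early, and the transition state of the oxazol-2-yl member is central.

At the atom that carries the varied group, the charge on C4 at the transition state of the difluoromethyl member, 0.20 e, is more positive than that at the transition state of the oxazol-2-yl member, 0.17 e. For the other reacting atoms, the two members are about the same in the charge on C5, the charge on C7, the charge on B6 and the charge on O1, all at the transition state.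

Where the step ends is the remaining question for both members. Between the two sides of the reaction, the reaction energy in electronic energy between the separate, relaxed molecules of the two sides at ωB97M-V/def2-TZVP//B3LYP-D3(BJ)/def2-SVP in the gas phase for the oxazol-2-yl member, -42.5 kcal/mol, is higher than that for the difluoromethyl member, -48.9 kcal/mol. For comparison, the barrier in electronic energy above the separated molecules at B3LYP-D3(BJ)/def2-SVP in the gas phase for the difluoromethyl member, -2.2 kcal/mol, and that for the oxazol-2-yl member, -1.7 kcal/mol, are about the same.

Does the B6-O1 distance at the transition state go along with the barrier?

In this pair the lower barrier in electronic energy above the separated molecules at ωB97M-V/def2-TZVP//B3LYP-D3(BJ)/def2-SVP in the gas phase goes with the longer B6-O1 distance at the transition state.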